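In `N/[C:5](O)=[CH:7]\C[CH:3]=[O:2]>>N[C:5]1(O)[O:2][CH:3]2C[CH:7]21`, C5 bears an amino group and a hydroxyl group, and C3 is the carbon of an aldehyde group. A class here gathers steps in which the same bonds change; in this step a carbon-carbon bond forms, a carbon-oxygen bond forms, a carbon-carbon double bond becomes a single bond and a carbon-oxygen double bond becomes a single bond; its fellow members are steps that start from one molecule, from a public data set, recomputed here. Membership goes by the changing bonds and by which of them share an atom, not by what else the molecule bears; the largest member has 9 non-hydrogen atoms. The reactant is an open chain of four carbons with a double bond at each end. C5 and C7 share one double bond, C3 and O2 share the other, and a methylene group stands between C7 and C3. C7 and C3 each carry one hydrogen. Two new bonds appear in the step. C3-C7 forms between the two carbons flanking the methylene group, and C5-O2 forms between the carbon with the amino and hydroxyl groups and the aldehyde oxygen. C5-C7 drops to a single bond, and C3-O2 drops to a single bond. At the saddle point the reacting atoms form a ring of four atoms. The product is bicyclic: a four-membered ring of C5, O2, C3 and C7 shares the new C3-C7 bond with a three-membered ring completed by the methylene group. C5 now bears the amino group, the hydroxyl group, O2 and C7, and O2 is a ring oxygen between C5 and C3.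

In this class one molecule passes through the saddle point; level, geometries and harmonic frequencies: B3LYP-D3(BJ)/def2-SVP, gas phase; both barriers count from the minimum at the reactant end of the path. The energy that vibrations keep at absolute zero, the zero-point energy, differs between starting point and saddle point: that difference is added to the electronic barrier. In electronic energy the barrier is 55.1 kcal/mol, with zero-point energy 53.8 kcal/mol: this step's correction comes to -1.3 kcal/mol. Four in five of 107 counted steps of the class show a correction from -2.5 kcal/mol to -1.0 kcal/mol, median -1.6 kcal/mol; this step's correction lies inside that range. An estimate for a further step of the class: its electronic barrier with 1.6 kcal/mol taken off, give or take 0.9 kcal/mol; at least four counted steps in five bear that out. Checked on this step itself: 53.5 kcal/mol from the rule, 53.8 kcal/mol from the calculation, a distance of 0.3 kcal/mol, inside the margin.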